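The bonds to be made and broken can all be read from the reaction as drawn, `O=[C:7]=[CH:6]Cl.CC(C)(C)OC[CH:3]=[O:4]>>CC(C)(C)OC[C@H:3]1[C@@H:6](Cl)[C:7](=O)[O:4]1`. As drawn, from left to right, this step is a [2+2] cycloaddition of a ketene with a carbonyl compound to a beta-lactone.

Two bonds form, C6-C3 and C7-O4. No bond breaks outright in the drawing: C6-C7 drops to a single bond, and C3-O4 drops to a single bond. These four bonds join four atoms, two from each reactant.

The ketene is `O=[C:7]=[CH:6]Cl`, chloroketene. C7 holds two double bonds, one to C6 and one to an oxygen that stands outside the reacting atoms. C6 carries a chlorine and one hydrogen besides its double bond to C7, so the chlorine stands directly on a reacting carbon.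

The carbonyl compound is `CC(C)(C)OC[CH:3]=[O:4]`, the aldehyde tert-butoxyacetaldehyde. C3 is the aldehyde carbon and bears one hydrogen and a methylene group. O4 is the carbonyl oxygen, bonded to C3 and to nothing else. The methylene group carries an ether oxygen, and that oxygen carries a tert-butyl group. The tert-butoxy group therefore stands on the carbon next to C3, and the ether oxygen lies two bonds from C3.

The product, `CC(C)(C)OC[C@@H:3]1[O:4][C:7](=O)[C@@H:6]1Cl`, holds a four-membered ring of three carbons and one oxygen. Read round the ring, the atoms run C3, C6, C7, O4, and O4 is bonded back to C3. C7 is now the lactone carbonyl carbon: it keeps its outer oxygen as a double bond and has O4 as a new neighbour. C6 keeps its chlorine and its hydrogen and now stands between C3 and C7. C3 keeps its hydrogen and its tert-butoxymethyl side chain and now stands between C6 and O4. The two neighbouring ring carbons C3 and C6 thus each bear one hydrogen and one substituent, and the drawing gives each of them a defined configuration. O4 bears no substituent at all, and C7 bears only its carbonyl oxygen.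

The question for the path between these two ends is how far the two forming bonds have come at its saddle point.

At B3LYP-D3(BJ)/def2-SVP in the gas phase: electronic energies, counted from the complex of the two partners; a bond's progress is the share made of its change in Wiberg bond order between the path's two ends. The barrier comes to 21.3 kcal/mol, the reaction energy to -30.4 kcal/mol. The saddle point has C6-C3 at 2.51 Å (bond order 0.24) and C7-O4 at 1.62 Å (bond order 0.59). The 342 steps of its class, computed alike, have a median of 34% for how far the two forming bonds have come at the saddle point, and eight of ten lie between 29% and 41%; here it is 40% on the mean: this step lies at the upper edge of that span, within a point of its end. Cut in two at their median reaction energy, -30.7 kcal/mol, these steps part so: the more downhill half has its saddle points at a median of 32%, the other half at 36%: 4 points apart, the more downhill half the less far along, but step by step the tie is weak (a correlation of +0.33 between reaction energy and progress; under +0.50): in this class the two halves do not part clearly; this step is of the less downhill half. Beside two other classes computed alike, from the most downhill on, each with its median reaction energy and the median of how far the bonds have come at its saddle points: a 1,3-dipolar cycloaddition of an azomethine ylide to an alkyne, 123 steps: -67.2 kcal/mol, 21%; this step's class, 342 steps: -30.7 kcal/mol, 34%; a loss of dihydrogen from a cyclohexa-1,4-diene to an arene, 45 steps: -3.4 kcal/mol, 47%. Within 7 points of the median of this step's class: there lie eight of ten or more of its steps, and so much a next step of the class has to allow for.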